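The forecaster could see the two structures and the bonds that change. It could see no energy, no distance and no bond order from the calculation. The step as drawn is `C/[N:7]=[C:1](\C)[O:2][C:5](=O)c1ccoc1>>C[N:7]([C:1](C)=[O:2])[C:5](=O)c1ccoc1`.

As drawn, from left to right, this step is a Mumm rearrangement.

On the left side, N7 carries a methyl group and is double-bonded to C1. C1 carries a second methyl group and O2, and O2 is joined to C5, the carbonyl carbon that bears the furan ring. On the right side, N7 is bonded to its methyl group, to C1 and to C5, and O2 is the carbonyl oxygen on C1. The two sides hold the same atoms, and the furan ring and both methyl groups appear on each side with the same connections. C5 keeps its carbonyl oxygen and its ring and exchanges one partner, O2, for another, N7. The N7-C5 bond forms and the O2-C5 bond breaks, while C1-O2 rises to a double bond and C1-N7 drops to a single bond. Three questions arise from the drawing: how high the climb is, how long the two changing bonds are at the saddle point, and how far each has come there.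

The forecaster reasoned that the lone pair of N7 would attack C5 as the O2-C5 bond gave way. It reasoned that N7, C1, O2 and C5 would be held in one tight cyclic arrangement at the saddle point. The forecaster expected that constraint to set the height of the barrier. It judged that the two changing bonds would be stretched to a like extent in one concerted event. The forecaster argued that the product would be the much more stable side, so the transition state should come early. It expected O2-C5 to be stretched only moderately and N7-C5 to be still rather long.

From here the calculation takes over, and the height of the climb comes next. For the energies, unless something else is named, an energy here is an electronic energy at ωB97M-V/def2-TZVP on geometries from B3LYP-D3(BJ)/def2-SVP in the gas phase, and a barrier is counted from the reactant at its lowest located minimum. The calculation gives a barrier of 23.0 kcal/mol in electronic energy above the reactant at its lowest located minimum at ωB97M-V/def2-TZVP//B3LYP-D3(BJ)/def2-SVP in the gas phase. The blind forecast of 31.0 kcal/mol for the barrier in electronic energy above the reactant at its lowest located minimum at ωB97M-V/def2-TZVP//B3LYP-D3(BJ)/def2-SVP in the gas phase was 8.0 kcal/mol too high. For the step as a whole, the computed figure is a -14.5 kcal/mol reaction energy in electronic energy between the separate, relaxed molecules of the two sides at ωB97M-V/def2-TZVP//B3LYP-D3(BJ)/def2-SVP in the gas phase.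

The geometry of the saddle point is the second question. The optimised transition state has a single imaginary frequency of 377i cm-1. The new bond ends the path with an N7-C5 distance of 1.43 Å at the product end of the path, and the saddle point has an N7-C5 distance of 1.88 Å at the transition state. The forecast of 1.95 Å for N7-C5 was 0.07 Å too long, which counts as a hit. The breaking bond starts from an O2-C5 distance of 1.36 Å at the reactant end of the path and reaches an O2-C5 distance of 1.76 Å at the transition state. The forecast of 1.80 Å for O2-C5 was 0.04 Å too long, which counts as a hit.

The third question is how far each bond has come, and the charges are IAO charges and the bond orders are of Wiberg's kind, in the IAO basis, at B3LYP-D3(BJ)/def2-SVP. The oxygen that gives up the acyl group carries -0.34 e on O2 at the reactant end of the path against -0.45 e on O2 at the transition state. The acyl carbon itself has 0.51 e on C5 at the reactant end of the path against 0.49 e on C5 at the transition state. The attacking nitrogen has -0.27 e on N7 at the reactant end of the path against -0.26 e on N7 at the transition state. Around the moving group, the computed structure has an N7-C5 bond order of 0.44 and an O2-C5 bond order of 0.48. The two bonds at C1 carry a C1-O2 bond order of 1.27 and a C1-N7 bond order of 1.57. N7-C5 stands at 41% of its change in bond order, and O2-C5 stands at 54% of its change in bond order. The two forming and breaking bonds have made 48% of their change in bond order on average, with a synchronicity of 0.86 at the transition state. Concerning the look of the transition state, the blind forecast that the transition state would be early does not hold: the saddle point is central.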